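`COC(=O)C[N-:7]/[N+:1](C)=[N:9]/C.[CH:5]#[CH:6]>>COC(=O)C[N:7]1[N:1](C)[N:9](C)[CH:5]=[CH:6]1`

`C/[N:9]=[N+:1](\C)[N-:7]C(=O)C(F)(F)F.[CH:5]#[CH:6]>>C[N:9]1[N:1](C)[N:7](C(=O)C(F)(F)F)[CH:6]=[CH:5]1`

As drawn, from left to right, either reaction is a 1,3-dipolar cycloaddition of an azimine to an alkyne.

The single change between the two structures is the group on N7. In the (methoxycarbonyl)methyl member, N7 is bonded to a methylene carbon, and that carbon carries the methyl ester. In the trifluoroacetyl member, N7 is bonded directly to a carbonyl carbon, and that carbon carries the trifluoromethyl group. The rest of the two azimines is drawn alike: an open chain of three nitrogens, N7, N1 and N9, with a formal negative charge on N7 and a formal positive charge on N1, and a methyl group on each of N1 and N9. The partner in both reactions is acetylene, with C5 and C6 joined by a triple bond. In both reactions the new bonds are N9-C5 and N7-C6, and no bond breaks as drawn. N9-N1 drops to a single bond, and C5-C6 becomes a double bond. The varied group stands on an atom that gains a bond. Each product is a neutral five-membered ring of three nitrogens and two carbons, with one carbon-carbon double bond, and the varied group remains on its nitrogen.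

Each structure is the one optimised in the gas phase, with the solvent model added by a single-point calculation; the two barriers have the same kind of zero: the separated molecules; the barriers are given in electronic energy, all of them at B3LYP-D3(BJ)/def2-SVP; gaps of 1.0 kcal/mol or less are left uncalled.

In the gas phase the calculation gives 21.3 kcal/mol for the (methoxycarbonyl)methyl member and 6.5 kcal/mol for the trifluoroacetyl member; between the two lies a gap of 14.8 kcal/mol, the trifluoroacetyl member being the lower.

In a conductor-like polarizable continuum model of toluene one finds a barrier of 22.0 kcal/mol for the (methoxycarbonyl)methyl member and of 9.5 kcal/mol for the trifluoroacetyl member: the two lie 12.5 kcal/mol apart, and the trifluoroacetyl member has the lower barrier.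

Between the gas phase and the conductor-like model of toluene the two barriers move by +0.7 kcal/mol (the (methoxycarbonyl)methyl member) and +3.0 kcal/mol (the trifluoroacetyl member); the gap between the two, counted as the trifluoroacetyl member's barrier less the (methoxycarbonyl)methyl member's, changes from -14.8 kcal/mol to -12.5 kcal/mol, by 2.3 kcal/mol.

Among 532 counted pairs that 359 reactions of the class form, by size, the median move is 2.0 kcal/mol for a barrier and 0.6 kcal/mol for a gap, and eight gaps of ten move by 1.2 kcal/mol or less; among the 355 pairs with a called gap in the gas phase the order is the same in the conductor-like model of toluene for 325, the other way round for 2 and too close to call for 28; this pair is one of those counted.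

If a further pair of this class is in question, carry the gap over from the gas phase to the conductor-like model of toluene unchanged and allow 1.2 kcal/mol, which covers eight cases of ten; a single barrier is another matter: its median move, 2.0 kcal/mol, is at least twice the gap's, 0.6 kcal/mol; the 1.2 kcal/mol comes from the spread of the gaps' moves and says nothing of the error of the continuum model.

Worked on this pair: a move of 2.3 kcal/mol, beyond the allowance of 1.2 kcal/mol; the pair's order holds: the trifluoroacetyl member has the lower barrier in the gas phase and in the conductor-like model of toluene.

How often such an estimate holds was counted on some computed cases of the class; for further cases it may hold less often.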